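At the reactant end of the path every bond is still as drawn on the left of this step: `O=[C:9]1[CH2:6][C@:5](c2ccncc2)(C(F)(F)F)[O:7]1>>O=[C:9]=[CH2:6].FC(F)(F)[C:5](c1ccncc1)=[O:7]`. As drawn, from left to right, this step is a [2+2] cycloreversion of a beta-lactone to a ketene and a carbonyl compound.

Take the left side first. The reactant `O=[C:9]1[CH2:6][C@:5](c2ccncc2)(C(F)(F)F)[O:7]1` is a ring of four atoms, C9, C6, C5 and O7, with three carbons and one oxygen in it. C9 is the carbonyl carbon of the lactone: it holds a carbonyl oxygen outside the ring, and it is bonded to C6 on one side and to O7 on the other. C6 is a methylene carbon, with two hydrogens beyond its two ring bonds. O7 is the ring oxygen, bonded to C9 and C5. C5 is the carbon that carries the substituents. It has no hydrogen and it is a stereocentre: besides C6 and O7 it bears a trifluoromethyl group and a pyridine ring, joined through the ring carbon opposite the pyridine nitrogen. Both groups sit on that one ring carbon. Next to it, C6 carries hydrogens alone, and C9 carries its carbonyl oxygen.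

Now the right side. Two bonds of the ring break: C6-C5 breaks, and O7-C9 breaks. These two share no atom, so the ring comes apart into two fragments, one with C6 and C9, the other with C5 and O7. Each fragment keeps one of the old ring bonds. C6-C9 rises to a double bond, and C5-O7 rises to a double bond. No pair of atoms that was apart becomes bonded in this step.

The fragment with C6 and C9 leaves as the ketene `[CH2:6]=[C:9]=O`: C9 now has two neighbours, C6 and its carbonyl oxygen, and C6 keeps its two hydrogens. The fragment with C5 and O7 leaves as the ketone `[O:7]=[C:5](c1ccncc1)C(F)(F)F`: the carbonyl carbon C5 now holds O7, the trifluoromethyl group and the pyridine ring. C5 goes from four neighbours to three, so the stereocentre of the reactant is gone in the products. One molecule goes in at the left end of the path and two come out at the right.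

Energies are electronic, at B3LYP-D3(BJ)/def2-SVP in the gas phase, counted from the minimum at the reactant end of the path; how far a bond has come means the share made of its change in Wiberg bond order between the path's two ends. The step has a barrier of 53.5 kcal/mol and a reaction energy of +26.4 kcal/mol. The saddle point in numbers: C6-C5 2.12 Å (bond order 0.40) and O7-C9 1.92 Å (bond order 0.34). 63%: so far, on the mean, the two breaking bonds have come at the saddle point; over 143 steps of the class, computed alike, the median is 62%, and the middle eight tenths run from 55% to 68%: this step lies inside that span. Halved at the median of their reaction energies, +25.4 kcal/mol, these steps show a median of 57% at the saddle points of the less uphill half and of 65% in the other half: in this class the bonds have come less far at the saddle points of the less uphill steps; this step is of the more uphill half. Taken class by class, 87 classes computed alike: the classes' saddle points lie at a median of 27% in the third with the most downhill median reaction energies (-107.9 kcal/mol to -31.5 kcal/mol), 39% in the middle third, 51% in the third at the uphill end (-9.5 kcal/mol to +39.7 kcal/mol); this step's class, at +25.4 kcal/mol, belongs to the last third; for related steps textbooks know this direction, the more downhill the earlier the saddle point, as the Hammond postulate.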